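I start with what is drawn: `O=C[C:1]#[N+:7][S-:4].CC[C:5](C=O)=[CH2:8]>>CC[C@:5]1(C=O)[C:1](C=O)=[N:7][S:4][CH2:8]1`. C1 carries a formyl group and sits in a triple bond to N7. N7 bears the positive charge and holds S4, which bears the negative one. On the other partner, C5 carries an ethyl group and a formyl group. C5 is double-bonded to C8, a bare methylene end. I pair the ends. C1-C5 forms and S4-C8 forms. C1-N7 drops to a double bond, and C5-C8 drops to a single bond. The product drawn holds a five-membered ring.

As drawn, from left to right, this step is a 1,3-dipolar cycloaddition of a nitrile sulfide to an alkene.

Now I take up the forecaster's view of these structures. The forecaster reasoned that the two formyl groups leave both partners electron-poor. It expected a frontier-orbital pairing that was not especially favourable. It expected a barrier somewhat above that of a nitrile sulfide with an unactivated alkene. The forecaster thought a quaternary center built at C5 would add a cost. It expected the sulfur bond at C8 to form early and pay part of that cost back. For the overall energy, the forecaster judged the dipole to be high in energy and weakly bound. It expected the two new single bonds to release energy on that account. It thought the new quaternary center would take a little back.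

I need my convention before any energy: the level is ωB97M-V/def2-TZVP//B3LYP-D3(BJ)/def2-SVP in the gas phase and the energies are given in electronic energy, unless something else is named; a barrier is counted from the separated molecules.

The climb to the saddle point comes out as a 5.1 kcal/mol barrier in electronic energy above the separated molecules at ωB97M-V/def2-TZVP//B3LYP-D3(BJ)/def2-SVP in the gas phase. The blind forecast of 15.0 kcal/mol for the barrier in electronic energy above the separated molecules at ωB97M-V/def2-TZVP//B3LYP-D3(BJ)/def2-SVP in the gas phase lies 9.9 kcal/mol over the calculated value.

I move on one kind of energy at a time. Zero-point energy brings a 6.3 kcal/mol barrier in electronic energy with zero-point energy above the separated molecules at ωB97M-V/def2-TZVP//B3LYP-D3(BJ)/def2-SVP in the gas phase. Enthalpy comes next, with a 5.7 kcal/mol barrier in enthalpy above the separated molecules at ωB97M-V/def2-TZVP//B3LYP-D3(BJ)/def2-SVP in the gas phase.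

Next is the quantity that enters the rate of a step: the climb with the thermal and entropy terms counted in.

The calculation has a 19.4 kcal/mol barrier in free energy (harmonic, 1 atm) above the separated molecules at ωB97M-V/def2-TZVP//B3LYP-D3(BJ)/def2-SVP in the gas phase. Treating the low modes after Grimme gives a 19.7 kcal/mol barrier in free energy (low modes after Grimme, 1 atm) above the separated molecules at ωB97M-V/def2-TZVP//B3LYP-D3(BJ)/def2-SVP in the gas phase. The standard state is my last change. The harmonic treatment then gives a 17.5 kcal/mol barrier in free energy (harmonic, 1 M) above the separated molecules at ωB97M-V/def2-TZVP//B3LYP-D3(BJ)/def2-SVP in the gas phase. With the Grimme treatment I land on a 17.8 kcal/mol barrier in free energy (low modes after Grimme, 1 M) above the separated molecules at ωB97M-V/def2-TZVP//B3LYP-D3(BJ)/def2-SVP in the gas phase.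

Now I ask where the step leads. The path ends with a -41.3 kcal/mol reaction energy in electronic energy between the minima at the two ends of the path at ωB97M-V/def2-TZVP//B3LYP-D3(BJ)/def2-SVP in the gas phase. The geometry level gives a -29.5 kcal/mol reaction energy in electronic energy between the minima at the two ends of the path at B3LYP-D3(BJ)/def2-SVP in the gas phase. The separate molecules give a -55.4 kcal/mol reaction energy in electronic energy between the separate, relaxed molecules of the two sides at ωB97M-V/def2-TZVP//B3LYP-D3(BJ)/def2-SVP in the gas phase. The blind forecast of -48.0 kcal/mol for the reaction energy in electronic energy between the separate, relaxed molecules of the two sides at ωB97M-V/def2-TZVP//B3LYP-D3(BJ)/def2-SVP in the gas phase lies 7.4 kcal/mol over the calculated value.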